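`CC(=O)OC[C:4]1=[CH:5][C@H:1](C)[S:9](=O)(=O)[CH2:3]1>>CC(=O)OC[C:4](/[CH:5]=[CH:1]/C)=[CH2:3].O=[S:9]=O`

`C[C@@H:1]1[CH:5]=[C:4](c2cccc(F)c2)[CH2:3][S:9]1(=O)=O>>C/[CH:1]=[CH:5]/[C:4](c1cccc(F)c1)=[CH2:3].O=[S:9]=O`

As drawn, from left to right, either reaction is a cheletropic loss of sulfur dioxide from a 3-sulfolene to a diene.

One group separates the two drawings, and it stands on C4. The acetoxymethyl member has a methylene carbon there, tied through oxygen to an acetyl group. The 3-fluorophenyl member has a benzene ring joined directly to C4, with a fluorine at the meta position. The rest of the drawing is common to both. Each reactant is a five-membered ring of four carbons and one sulfur, and the sulfur carries two oxygens. Going round the ring from sulfur, the atoms are S9, C1, C5, C4 and C3. C1 is a stereocentre bearing a methyl group and a hydrogen, C5 bears a hydrogen, and C3 is a methylene.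

The bond changes are shared by both members. Two bonds break: C1-S9 and C3-S9. No bond forms between atoms that were apart. Within the carbon framework, C1-C5 rises to a double bond, C4-C3 rises to a double bond, and C5-C4 drops to a single bond. The varied group therefore sits on an atom with no bond to sulfur, next to C3, which loses its bond to S9. The products are sulfur dioxide and an open-chain diene. That diene runs from the methylene end at C3 through C4 and C5 to C1, which keeps its methyl group, and its C1-C5 double bond is drawn trans.

Both members' barriers are counted from the reactant at its lowest located minimum; the numbers compared are electronic energies in the gas phase; gaps of 1.0 kcal/mol or less are left uncalled; each structure is the one optimised at B3LYP-D3(BJ)/def2-SVP, whatever the level of its energy.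

The acetoxymethyl member's barrier stands at 16.2 kcal/mol and the 3-fluorophenyl member's at 19.4 kcal/mol at B3LYP-D3(BJ)/def2-SVP: the acetoxymethyl member has the lower one, by 3.2 kcal/mol.

For the acetoxymethyl member the barrier at ωB97M-V/def2-TZVP is 30.7 kcal/mol, for the 3-fluorophenyl member it is 32.3 kcal/mol: the acetoxymethyl member has the lower one, by 1.6 kcal/mol.

The acetoxymethyl member's barrier moves by +14.5 kcal/mol from B3LYP-D3(BJ)/def2-SVP to ωB97M-V/def2-TZVP, the 3-fluorophenyl member's by +12.9 kcal/mol; with its sign, as the 3-fluorophenyl member's barrier less the acetoxymethyl member's, the gap reads +3.2 kcal/mol and then +1.6 kcal/mol: a move of 1.6 kcal/mol.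

Taking the counted pairs of the class together, 397 pairs of 293 reactions, the same change of level moves a barrier by 13.9 kcal/mol in the median and a pair's gap by 0.6 kcal/mol, sizes without sign; eight of ten gaps move by 1.1 kcal/mol or less; counted over the 225 pairs whose gap is called at B3LYP-D3(BJ)/def2-SVP: the same order at ωB97M-V/def2-TZVP in 188, the other order in none, too close to call in 37; this pair is among those counted.

For a further pair of this class, the gap at B3LYP-D3(BJ)/def2-SVP carries over to ωB97M-V/def2-TZVP as it is, within 1.1 kcal/mol in eight cases of ten; a barrier by itself moves by 13.9 kcal/mol in the median, at least twice as far as a gap (0.6 kcal/mol); the 1.1 kcal/mol comes from the spread of the gaps' moves and holds nothing of the error of either level.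

Here the gap moves by 1.6 kcal/mol and so lies beyond the 1.1 kcal/mol that eight of ten keep; and the order stands: the lower barrier is the acetoxymethyl member's at B3LYP-D3(BJ)/def2-SVP and at ωB97M-V/def2-TZVP.

How often such an estimate holds was counted on some computed cases of the class; for further cases it may hold less often.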